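The forecaster could see two drawn reactants, the drawn product, the bonds that change, and the method to be used; it could see no computed number. The reactants are `C/[CH:9]=[C:5](/C)[NH2:2]` and `C/[N:3]=[N:8]/N`, and the product is the one molecule `[H]/[N:2]=[C:5](\C)[CH:9](C)[N:3](C)[NH:8]N`. As drawn, N3-C9 forms and N8-H2 forms, while N2-H2 breaks. The reacting atoms N2, C5, C9, N3, N8 and H2 close a ring of six atoms at the transition state. In the product the former H2 is bonded to N8, and C9 carries N3.

The forecaster reasoned that the amine partner would give up H2 while attacking through C9, which it judged to be electron rich. It thought the partner with the nitrogen-nitrogen double bond would accept that attack poorly. In the forecaster's view the amino group on N8 should feed its lone pair into the double bond, and that conjugation should vanish in the product. The forecaster argued that no acceptor groups were present to help. Against this, it reasoned that the nitrogen-nitrogen pi bond should be weak and that a hydrogen on nitrogen should shift easily to a basic nitrogen. It also expected attractive contacts in the compact ring to pull the barrier down. From these opposing arguments the forecaster concluded that the barrier should be appreciable, but should stay under that of an all-carbon analogue without activating groups.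

On the look of the transition state, the forecaster reasoned that the reaction should give out only a small amount of energy, so that the saddle point should be central. It expected the heavy-atom bond N3-C9 to be fairly developed. The forecaster thought that the poor electrophile would need protonation at N8 to assist the attack. H2 was expected to sit roughly between the two nitrogen atoms and slightly closer to N2, and from this the forecaster inferred its N8-H2 distance.

The energies are electronic energies at B3LYP-D3/TZVP in the gas phase, each side as the set optimised it, each molecule on its own: the energies and the saddle point come from the RGD1 data set, which assigned the saddle point to this reaction with a trained classifier and reports no path followed from it at a DFT level. Ours are the bond orders (Wiberg, IAO basis) and the IAO charges, at B3LYP-D3(BJ)/def2-SVP on the set's geometries.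

Geometry comes before the energies. For the carbon-nitrogen contact the optimised saddle point has an N3-C9 distance of 1.73 Å at the transition state; the forecast of 1.95 Å for N3-C9 was 0.22 Å too long. The transferring hydrogen shows an N8-H2 distance of 1.44 Å and an N2-H2 distance of 1.18 Å. On the acceptor side of that hydrogen, the forecast of 1.40 Å for N8-H2 was 0.04 Å too short, which counts as a hit.

The bond orders describe the same picture in another measure. In the comparison of the two forming bonds, the bond order of N3-C9 at the transition state, 0.68, is larger than that of N8-H2, 0.34. The bond that breaks retains a bond order of 0.57 for N2-H2 at the transition state. Expressed as shares of each bond's change: N3-C9 stands at 69% of its change in bond order, and N8-H2 stands at 40% of its change in bond order. For the donor bond, N2-H2 stands at 40% of its change in bond order. Over all three, the three forming and breaking bonds have made 50% of their change in bond order on average. As to where the saddle point lies between the two sides, the blind forecast that the transition state would be central holds: the saddle point is central.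

The energies remain. Between reactants and product the calculation finds a 3.3 kcal/mol reaction energy. The back reaction faces a 31.2 kcal/mol reverse barrier above the product. In the forward direction the saddle point corresponds to a barrier of 34.6 kcal/mol above the separate reactants; the blind forecast of 27.0 kcal/mol for the barrier was 7.6 kcal/mol too low.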